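Each alkyne in this series has two reacting carbons. One carries a hydrogen, and the other carries the group that changes from member to member. The 4-pyridyl member shows the arrangement with its labels: `[N-:7]=[N+:2]=[O:6].c1cc([C:3]#[CH:4])ccn1>>c1cc(-[c:3]2[n:7][n:2][o:6][cH:4]2)ccn1`. C4 bears the hydrogen and C3 bears the group. The partner is `[N-:7]=[N+:2]=[O:6]`, the same molecule in all six members, a chain of three atoms with N7 at one end, N2 in the middle and O6 at the other end.

Which bonds does the drawing call for? O6 ends up on C4 and N7 ends up on C3, so two bonds form, O6-C4 and N7-C3. The three atoms of the chain and the two alkyne carbons then lie in one ring of five atoms, as drawn in the product `c1cc(-[c:3]2[cH:4][o:6][n:2][n:7]2)ccn1`. O6-N2 drops to a single bond, and C3-C4 drops from a triple to a double bond. In the product the group stays on C3, next to N7, and the hydrogen stays on C4, next to O6. The reacting atoms form a ring of five atoms at the transition state of each member.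

What differs, and where does it sit? The varied group is bonded directly to C3, and the chain partner and the two alkyne carbons stay as they are. Four members put a six-membered ring on C3. In the 4-pyridyl member that ring has a nitrogen atom opposite the point of attachment. The 4-(methoxycarbonyl)phenyl member, `C#Cc1ccc(C(=O)OC)cc1`, has its ester group at that same opposite place. The 3-methoxyphenyl member, `C#Cc1cccc(OC)c1`, has a methoxy group two ring bonds from the point of attachment. The pentafluorophenyl member, `C#Cc1c(F)c(F)c(F)c(F)c1F`, has fluorine on all five free ring carbons, two of them on the ring atoms next to the point of attachment.

The other two members stand apart as drawn. The oxazol-2-yl member, `[CH:4]#[C:3]c1ncco1`, puts a five-membered ring on C3, joined through the ring carbon that lies between the ring oxygen and the ring nitrogen. The (methoxycarbonyl)methyl member, `[CH:4]#[C:3]CC(=O)OC`, has a methylene group between C3 and the ester group. The ester carbon stands two bonds from C3 in this member and five bonds from C3 in the 4-(methoxycarbonyl)phenyl member.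

How high is the barrier for each member, and what else changes from member to member along with it? The barriers come up now. In what follows, unless something else is named, an energy here is an electronic energy at ωB97M-V/def2-TZVP on geometries from B3LYP-D3(BJ)/def2-SVP in the gas phase and a barrier is counted from the separated molecules.

Start with two of the members that have a six-membered ring on C3: the barrier in electronic energy above the separated molecules at ωB97M-V/def2-TZVP//B3LYP-D3(BJ)/def2-SVP in the gas phase for the 4-pyridyl member, 29.8 kcal/mol, and that for the pentafluorophenyl member, 29.7 kcal/mol, are about the same. The five-membered ring and the methylene link stand side by side next: the barrier in electronic energy above the separated molecules at ωB97M-V/def2-TZVP//B3LYP-D3(BJ)/def2-SVP in the gas phase for the oxazol-2-yl member, 28.8 kcal/mol, and that for the (methoxycarbonyl)methyl member, 28.6 kcal/mol, are about the same. Then comes the pair with a methoxy or an ester group on a benzene ring: the barrier in electronic energy above the separated molecules at ωB97M-V/def2-TZVP//B3LYP-D3(BJ)/def2-SVP in the gas phase for the 3-methoxyphenyl member, 30.0 kcal/mol, and that for the 4-(methoxycarbonyl)phenyl member, 29.8 kcal/mol, are about the same. The whole series covers a range of 1.4 kcal/mol between the lowest and the highest value of the barrier in electronic energy above the separated molecules at ωB97M-V/def2-TZVP//B3LYP-D3(BJ)/def2-SVP in the gas phase in the series.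

The next question concerns the two new bonds at the saddle point. The bond orders are of Wiberg's kind, in the IAO basis and the charges are IAO charges, at B3LYP-D3(BJ)/def2-SVP. Where on the path does the saddle point lie? The transition state is early in all six members. Take the 4-pyridyl member, the one drawn above: O6-C4 has covered 25% of the way to its product bond order at the transition state of the 4-pyridyl member, and N7-C3 has covered 29% of the way to its product bond order. How do the two bonds compare in this member? At the transition state of the 4-pyridyl member, N7-C3 and O6-C4 are about equally far along.

The methylene link on C3 gives a second case: O6-C4 has covered 25% of the way to its product bond order at the transition state of the (methoxycarbonyl)methyl member, and N7-C3 has covered 29% of the way to its product bond order. The verdict for this member runs the same way: N7-C3 and O6-C4 are about equally far along at the transition state of the (methoxycarbonyl)methyl member. The ring with five fluorines is a third case: O6-C4 has covered 27% of the way to its product bond order at the transition state of the pentafluorophenyl member, and N7-C3 has covered 28% of the way to its product bond order.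

The next quantity is the charge on C3, the atom that carries the group. For the six-membered rings that hold nitrogen or fluorine, the calculation has C3 with a charge of -0.03 e at the reactant end of the path for the 4-pyridyl member and C3 with a charge of -0.03 e at the reactant end of the path for the pentafluorophenyl member. The benzene rings with a methoxy or an ester group show C3 with a charge of -0.02 e at the reactant end of the path for the 3-methoxyphenyl member and C3 with a charge of -0.03 e at the reactant end of the path for the 4-(methoxycarbonyl)phenyl member. The five-membered ring and the methylene link bring C3 with a charge of -0.04 e at the reactant end of the path for the oxazol-2-yl member and C3 with a charge of -0.03 e at the reactant end of the path for the (methoxycarbonyl)methyl member. How does this charge line up with the barrier? Across the series the barrier in electronic energy above the separated molecules at ωB97M-V/def2-TZVP//B3LYP-D3(BJ)/def2-SVP in the gas phase shows no usable straight-line relation with the charge on C3 at the reactant end of the path.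

The other alkyne carbon, C4, carries the hydrogen in every member. What charge does it hold at the saddle point? In rising order of the charge on C4 at the transition state: the 3-methoxyphenyl member, -0.17 e, and the (methoxycarbonyl)methyl member, -0.15 e, and the 4-(methoxycarbonyl)phenyl member, -0.15 e, and the 4-pyridyl member, -0.15 e, about the same; the oxazol-2-yl member, -0.12 e, and the pentafluorophenyl member, -0.12 e, about the same.

Now the reaction energies. In rising order of the reaction energy in electronic energy between the separate, relaxed molecules of the two sides at ωB97M-V/def2-TZVP//B3LYP-D3(BJ)/def2-SVP in the gas phase: the (methoxycarbonyl)methyl member, -47.8 kcal/mol, and the oxazol-2-yl member, -47.1 kcal/mol, about the same; the 3-methoxyphenyl member, -45.5 kcal/mol, and the 4-pyridyl member, -45.2 kcal/mol, and the 4-(methoxycarbonyl)phenyl member, -45.0 kcal/mol, about the same; the pentafluorophenyl member, -43.6 kcal/mol.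

Does the reaction energy go along with the barrier here?

Among the six members, in every pair that differs in both, the lower barrier in electronic energy above the separated molecules at ωB97M-V/def2-TZVP//B3LYP-D3(BJ)/def2-SVP in the gas phase goes with the lower reaction energy between the separate, relaxed molecules of the two sides.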